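`CC[C:2](C)=[N+:5]=[N-:9].C[C:7]#[CH:3]>>CC[C@@:2]1(C)[N:5]=[N:9][C:7](C)=[CH:3]1`

`CC[C:2](C)=[N+:5]=[N-:9].CC[C:7]#[CH:3]>>CC[C@@:2]1(C)[N:5]=[N:9][C:7](CC)=[CH:3]1`

Each of the two reactions drawn here, read from left to right, is a 1,3-dipolar cycloaddition of a diazo compound to an alkyne.

Both reactions start from the same diazo compound, in which C2 carries a methyl group and an ethyl group and is bonded to N5, and N5 to the terminal N9, with a formal positive charge on N5 and a formal negative charge on N9. Its partner in each case is a terminal alkyne with the triple bond C3-C7, where C3 bears one hydrogen. In both the methyl member and the ethyl member, two new bonds form, C2-C3 and N9-C7, and none of the drawn bonds breaks outright. C2-N5 drops to a single bond, and C3-C7 drops from a triple to a double bond. The one group that is changed stands on C7: a methyl group in the methyl member, an ethyl group in the ethyl member. C7 is itself a reacting atom, the alkyne end that receives N9, and the varied group is attached directly to it. Each product is a five-membered ring, closed through C2, N5, N9, C7 and C3, with a nitrogen-nitrogen double bond in it. C2 is its saturated carbon, still bearing the methyl and ethyl groups of the diazo compound, and C3 keeps its hydrogen.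

Both members' barriers are counted from the separated molecules; a gap is called only where it is larger than 1.0 kcal/mol; the numbers compared are electronic energies at B3LYP-D3(BJ)/def2-SVP; the geometries come from the gas phase for both media. In the gas phase, the methyl member has a barrier of 10.3 kcal/mol and the ethyl member one of 8.9 kcal/mol; the ethyl member's is the lower by 1.4 kcal/mol. In a conductor-like polarizable continuum model of toluene one finds a barrier of 11.2 kcal/mol for the methyl member and of 9.8 kcal/mol for the ethyl member; the ethyl member's is the lower by 1.4 kcal/mol. From the gas phase to the conductor-like model of toluene the methyl member's barrier moves by +0.9 kcal/mol and the ethyl member's by +0.9 kcal/mol; the gap, the ethyl member's barrier less the methyl member's, stays at -1.4 kcal/mol: unchanged to the tenth. For the 326 pairs counted in this class, which 312 reactions make up, the sizes of the moves have these medians: 0.9 kcal/mol for a barrier, 0.3 kcal/mol for a gap; for eight of ten gaps the move is 0.7 kcal/mol or less; among the 225 pairs with a called gap in the gas phase the order is the same in the conductor-like model of toluene for 211, the other way round for none and too close to call for 14; this pair is among those counted. With a further pair of the class in view, the estimate of the gap in the conductor-like model of toluene is the gap in the gas phase, to within 0.7 kcal/mol in eight cases of ten; the barriers themselves move at least twice as far: 0.9 kcal/mol in the median against 0.3 kcal/mol; what is counted is what the change of medium does to a pair's gap, not the error of the continuum model. This pair's gap moves by 0.0 kcal/mol, within the allowance of 0.7 kcal/mol; the order of the two holds, with the ethyl member the lower in the gas phase as in the conductor-like model of toluene.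

How often such an estimate holds was counted on some computed cases of the class; for further cases it may hold less often.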